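`CCC(C)=[C:3]=[O:5].O=[C:2]=[CH:4]C(F)(F)F`

An ethyl group and a methyl group sit on the terminal carbon of `CCC(C)=[C:3]=[O:5]`, next to its reacting atom C3, while a trifluoromethyl group and a hydrogen sit directly on the reacting atom C4 of `O=[C:2]=[CH:4]C(F)(F)F`. The step as drawn is `CCC(C)=[C:3]=[O:5].O=[C:2]=[CH:4]C(F)(F)F>>CC/C(C)=[C:3]1\[O:5][C:2](=O)[C@@H:4]1C(F)(F)F`. As drawn, from left to right, this step is a [2+2] cycloaddition of two ketenes to a 4-alkylidene beta-lactone (the diketene type). C3 is the central carbon of its ketene: it is double-bonded to O5 on one side and to the carbon with the ethyl and methyl groups on the other. In the trifluoromethyl ketene, C2 is the central carbon, double-bonded to C4 and to an unlabelled oxygen. The reacting double bond of the ethyl methyl ketene is C3-O5, and its carbon-carbon double bond remains in place. The reacting double bond of the trifluoromethyl ketene is C4-C2, and its carbon-oxygen double bond remains in place. C4-C3 forms between the carbon bearing the trifluoromethyl group and the central carbon of the partner. C2-O5 forms between the central carbon of the trifluoromethyl ketene and the oxygen of the partner. C3-O5 drops to a single bond, and C4-C2 drops to a single bond. The two new bonds close a four-membered ring of C3, O5, C2 and C4. In this ring, O5 is the ring oxygen, C2 is a carbonyl carbon, C3 carries an exocyclic double bond drawn with a defined geometry, and C4 is a stereocentre bearing the hydrogen and the trifluoromethyl group. The geometries come from B3LYP-D3(BJ)/def2-SVP; the barriers, electronic energies in the gas phase, count from the separated molecules. The barrier of this step: 29.1 kcal/mol at M06-2X/def2-TZVP; 27.0 kcal/mol at ωB97M-V/def2-TZVP; the move, -2.1 kcal/mol. Among the 266 steps of its class computed alike the median move is -0.9 kcal/mol; between -1.8 kcal/mol and -0.3 kcal/mol lie eight of ten: this step lies under the lower end of that span. In eight of ten or more of these steps the class's median, added to the barrier at M06-2X/def2-TZVP, gave the barrier at ωB97M-V/def2-TZVP to within 0.9 kcal/mol: on a next step of the class computed alike allow for that much. On this step itself 29.1 kcal/mol with the median added gives 28.2 kcal/mol, 1.2 kcal/mol from the 27.0 kcal/mol at ωB97M-V/def2-TZVP: outside that allowance.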